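How high is the barrier when these two ketenes join, and how far does it differ from one surrounding to another?

Let us begin with what the drawing holds: `C[CH:5]=[C:1]=O.CO[CH:6]=[C:2]=O>>CO[C@@H:6]1[C:1](=O)[C@@H:5](C)[C:2]1=O`. Each partner is a ketene, a chain of two carbons and an oxygen joined by two double bonds. In the left-hand partner, C1 is the carbon double-bonded to oxygen, and its neighbour C5 carries a methyl group and one hydrogen. In the right-hand partner, C2 is the carbon double-bonded to oxygen, and its neighbour C6 carries a methoxy group and one hydrogen. So the two partners share one skeleton and differ in the group at the end carbon, with the methoxy oxygen bonded directly to C6.

Now read across to the product. Its ring has four atoms, all of them carbon, and they run C6, C1, C5, C2 and back to C6. The two ring carbons double-bonded to oxygen, C1 and C2, stand opposite each other in that ring, and the two that carry the substituents, C5 and C6, stand opposite each other as well. That tells us which atoms must meet: the substituted carbon of each partner is joined to the carbon of the other partner that is double-bonded to oxygen. Two bonds form, C5-C2 and C1-C6. Of the four ring bonds, the remaining two are the carbon-carbon double bonds of the partners, now drawn single. The methyl and methoxy groups stay on their carbons, and in the product C5 and C6 each hold a hydrogen, a substituent and two ring carbons. With the structures read, the question of height comes next.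

No structure was relaxed in a solvent: each number there rests on single points at the gas-phase geometries and is set against the gas phase; energies are electronic, at B3LYP-D3(BJ)/def2-SVP, the barrier counted from the complex of the two partners; 0.5 kcal/mol or less counts as about the same. The calculation gives this step a barrier of 8.0 kcal/mol in the gas phase. In the conductor-like model acetonitrile lowers the barrier by 4.3 kcal/mol and toluene lowers it by 2.3 kcal/mol. In SMD acetonitrile lowers the barrier by 4.4 kcal/mol and toluene lowers it by 1.9 kcal/mol. For each solvent the two continuum models, the conductor-like one and SMD, give barriers within 0.5 kcal/mol of each other. By charge is meant the IAO charge. The labelled atoms are, as drawn, C1 and C2, the carbons double-bonded to oxygen, and C5 and C6, the carbons bearing the methyl and methoxy groups; at them C5-C2 forms, C1-C6 forms, C5-C1 drops to a single bond and C6-C2 drops to a single bond. Signs aside, the labelled atoms bear 0.11 e less charge at the transition state than at the reactant end of the path. Take 100 steps computed alike whose labelled atoms bear over 0.10 e less charge, signs aside, at the transition state: acetonitrile in the conductor-like model lowers the barrier in 31 of them, leaves it about the same in 36 and raises it in 33; this step is among the 31 with the lower barrier; in SMD acetonitrile lowers this step's barrier.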